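At first sight of the structures, the forecaster thought of the ester group on the diazo carbon: it should lower the frontier orbitals of that molecule.

What does the drawing hold? The step runs as `COC(=O)[CH:9]=[N+:5]=[N-:8].C[C:4]#[C:2]CO>>COC(=O)[C@@H:9]1[N:5]=[N:8][C:2](CO)=[C:4]1C`. The step drawn here, read from left to right, is a 1,3-dipolar cycloaddition of a diazo compound to an alkyne. Partner A is `COC(=O)[CH:9]=[N+:5]=[N-:8]`, which bears N5, N8 and C9, and partner B is `C[C:4]#[C:2]CO`, which bears C2 and C4. C9 carries the ester group and one hydrogen, and it is joined to N5, which is joined to the terminal N8. Partner B has a methyl group on C4 and a hydroxymethyl group on C2. Two bonds form, C9-C4 and N8-C2, and a ring of five atoms closes in the product. C9-N5 drops to a single bond. In the product, C9 is the ring carbon that keeps the ester group, N5 and N8 are joined by a double bond, and C2 and C4 are joined by a double bond.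

How high should the climb be? The forecaster judged the alkyne to be electron-neutral. It reasoned that the orbital match with the ester-bearing diazo compound would be weak, and it expected the barrier to reflect that weak match.

What lengths should the forming bonds have at the saddle point? The forecaster expected both to stay well above their product values. It reasoned that a carbon-carbon contact at a saddle point would stay longer than a nitrogen-carbon contact of comparable bond order. It expected C9-C4 to be the longer of the two.

What should the transition state look like? The forecaster pictured an alkyne that would be only partly bent at that point. It reasoned that the two distances and the partial bend would place the saddle point before the midpoint of the reaction coordinate, and it concluded that the transition state would be early.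

How long are the forming bonds in the calculation? The optimised structure has C9-C4 measuring 2.26 Å at the transition state. The forecast of 2.35 Å for C9-C4 was 0.09 Å too long, which counts as a hit. The other new bond appears with N8-C2 measuring 2.24 Å. The forecast of 2.25 Å for N8-C2 was 0.01 Å too long, which counts as a hit. The ring then closes with C9-C4 measuring 1.51 Å at the product end of the path and N8-C2 measuring 1.43 Å.

Next comes the look of the transition state. Charges are IAO charges and bond orders are Wiberg bond orders in the IAO basis, at B3LYP-D3(BJ)/def2-SVP. The bond order of C9-C4 at the transition state, 0.30, and that of N8-C2, 0.29, are about the same. The bonds of the old framework show a C9-N5 bond order of 1.25 at the transition state, a C4-C2 bond order of 2.45 and an N5-N8 bond order of 2.28. C9-C4 has made 30% of its change in bond order, and N8-C2 has made 27% of its change in bond order. On average the two forming bonds stand at 28% of their change in bond order. The blind forecast that the transition state would be early holds: this is an early transition state.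

What does the step release or cost? Unless the sentence names something else, read every energy as electronic energy at ωB97M-V/def2-TZVP on geometries from B3LYP-D3(BJ)/def2-SVP in the gas phase and every barrier as measured from the complex of the two partners. Overall the step has a -41.5 kcal/mol reaction energy in electronic energy between the minima at the two ends of the path at ωB97M-V/def2-TZVP//B3LYP-D3(BJ)/def2-SVP in the gas phase.

Which pair of frontier orbitals lies closest? The gap from the HOMO of partner A to the LUMO of partner B at B3LYP-D3(BJ)/def2-SVP, 7.5 eV, is larger than the gap from the HOMO of partner B to the LUMO of partner A at B3LYP-D3(BJ)/def2-SVP, 4.9 eV.

What does reshaping the two molecules cost? The electronic distortion energy of partner B at B3LYP-D3(BJ)/def2-SVP in the gas phase, 12.4 kcal/mol, is smaller than that of partner A, 22.2 kcal/mol. The 22.2 kcal/mol of electronic energy to distort partner A, the 12.4 kcal/mol of electronic energy to distort partner B and the electronic interaction energy of -19.5 kcal/mol between them add up to the barrier of 15.1 kcal/mol in electronic energy above the separated molecules at B3LYP-D3(BJ)/def2-SVP in the gas phase.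

How high is the climb from the complex? The calculation gives a 27.5 kcal/mol barrier in electronic energy above the complex of the two partners at ωB97M-V/def2-TZVP//B3LYP-D3(BJ)/def2-SVP in the gas phase. The blind forecast of 17.0 kcal/mol for the barrier in electronic energy above the complex of the two partners at ωB97M-V/def2-TZVP//B3LYP-D3(BJ)/def2-SVP in the gas phase was 10.5 kcal/mol too low.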